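I start with the drawn structures. The azide `C=C[N:8]=[N+:9]=[N-:7]` has a vinyl group on N8. N7 is its bare terminal nitrogen, and N9 sits in the middle. The alkyne `C[C:4]#[C:3]C1CCC1` has a methyl group on C4 and a cyclobutyl ring on C3. Each carbon of the triple bond carries an alkyl group, and neither carries a hydrogen.

What must happen? N8 and N7 each need a new bond to an alkyne carbon. I see two ways to pair them.

Path 1 is `C=C[N:8]=[N+:9]=[N-:7].C[C:4]#[C:3]C1CCC1>>C=C[n:8]1[n:9][n:7][c:3](C2CCC2)[c:4]1C`. There N8-C4 forms and N7-C3 forms. In its product `C=C[n:8]1[n:9][n:7][c:3](C2CCC2)[c:4]1C`, the methyl group stands next to the vinyl-bearing N8 and the cyclobutyl ring stands next to N7.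

Path 2 is `C=C[N:8]=[N+:9]=[N-:7].C[C:4]#[C:3]C1CCC1>>C=C[n:8]1[n:9][n:7][c:4](C)[c:3]1C1CCC1`. There N8-C3 forms and N7-C4 forms. In its product `C=C[n:8]1[n:9][n:7][c:4](C)[c:3]1C1CCC1`, the cyclobutyl ring stands next to N8 and the methyl group stands next to N7.

Each product holds a ring of five atoms, three of them nitrogen. The two paths start from the same molecules and use the same four reacting atoms. The pairing is what separates them.

What would one expect from the structures alone? The forecaster reasoned that the two alkyl groups would act almost alike on the triple bond. It thought that electronic effects would set no clear preference. It reasoned that contact in the ring-forming geometry would decide the matter. On path 2 the vinyl group and the cyclobutyl ring should be pushed toward each other across the forming bond. The forecaster argued that a secondary ring carbon would take up more room than a methyl group. On path 1 the ring should sit beside the bare N7 at no cost. The forecaster expected that path 1 would have the lower barrier.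

Energies are given in electronic energy at ωB97M-V/def2-TZVP//B3LYP-D3(BJ)/def2-SVP in the gas phase and a barrier is counted from the separated molecules, unless something else is named. On the height of the two paths, the blind forecast that path 1 would have the lower barrier does not hold: the barrier in electronic energy above the separated molecules at ωB97M-V/def2-TZVP//B3LYP-D3(BJ)/def2-SVP in the gas phase on path 2, 20.6 kcal/mol, and that on path 1, 21.0 kcal/mol, are about the same.

I keep those two numbers in mind and go to the geometry behind them. I take path 1 and check the two new bonds. N8-C4 at the transition state of path 1, 2.26 Å, is longer than N7-C3, 2.13 Å.

Distances are one measure. By bond order is meant the Wiberg bond order in the IAO basis, at B3LYP-D3(BJ)/def2-SVP. With that meaning fixed, I read how far each new bond has come. N8-C4 stands at 20% of its change in bond order at the transition state of path 1, and N7-C3 stands at 24% of its change in bond order. At the transition state of path 1, N7-C3 and N8-C4 are about equally far along.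

Now I repeat the walk on path 2, with the pairing swapped. The same two questions apply: what are the distances, and how far has each bond come? N7-C4 at the transition state of path 2, 2.11 Å, is shorter than N8-C3, 2.27 Å. N8-C3 stands at 19% of its change in bond order at the transition state of path 2, and N7-C4 stands at 24% of its change in bond order. N7-C4 and N8-C3 are about equally far along at the transition state of path 2.

Now I must commit on the two barriers. The barrier in electronic energy above the separated molecules at ωB97M-V/def2-TZVP//B3LYP-D3(BJ)/def2-SVP in the gas phase of path 1 and that of path 2 lie 0.4 kcal/mol apart, which counts as about the same. Path 2 and path 1 lie too close to name a winner.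

What else can I compare? I ask where each saddle point stands on the way from the separate molecules to the ring. The transition state is early in both paths.

The products are next. The reaction energy in electronic energy between the separate, relaxed molecules of the two sides at ωB97M-V/def2-TZVP//B3LYP-D3(BJ)/def2-SVP in the gas phase on path 2, -70.0 kcal/mol, is higher than that on path 1, -71.4 kcal/mol.

One more pair of barriers is left to read. The barrier in electronic energy above the separated molecules at B3LYP-D3(BJ)/def2-SVP in the gas phase on path 2, 14.2 kcal/mol, and that on path 1, 14.7 kcal/mol, are about the same.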